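`O=[C:9](O)[OH:6].C=[CH:8]C`

Bonds to make: C8-C9 and H8-O6; bonds to break: C8-H8 and C9-O6, all in `O=[C:9](O)[OH:6].C=[CH:8]C>>C=[C:8](C)[C:9](=O)O.[OH2:6]`. In this step a carbon-carbon bond forms, a hydrogen-oxygen bond forms, a carbon-hydrogen bond breaks and a carbon-oxygen bond breaks; the steps of its class, steps that start from two molecules, taken from a public data set and computed anew, all share this pattern of bonds between the same elements. Of a structure only the changing bonds, and which of them have an atom in common, decide on membership; 10 non-hydrogen atoms is the largest member's size. The molecule on the left is carbonic acid, `O=[C:9](O)[OH:6]`. C9 is its central carbon, with three oxygens attached: a double bond to one of them and single bonds to two hydroxy groups. O6 is the oxygen of one of those hydroxy groups and carries its own hydrogen. The partner is propene, `C=[CH:8]C`. C8 is its middle carbon, with a double bond to a methylene end, a single bond to a methyl group and a single bond to H8. H8 passes from C8 to O6, and C9 exchanges O6 for C8 as a partner. At the saddle point, C8, C9, O6 and H8 form a ring of four atoms. New in the first product, methacrylic acid, `C=[C:8](C)[C:9](=O)O`, is the C8-C9 bond: C8 now bears an acid group where it bore H8, and C9 now bears one hydroxy group. New in the second product, water, `[OH2:6]`, is the H8-O6 bond, with O6 now bearing two hydrogens. Barriers from the separated molecules, in electronic energy, in the gas phase, on geometries optimised at B3LYP-D3(BJ)/def2-SVP. 74.1 kcal/mol at B3LYP-D3(BJ)/def2-SVP, 78.8 kcal/mol at ωB97M-V/def2-TZVP: this step's barrier moves by +4.7 kcal/mol between the two. Over 72 steps of the class, computed alike, that change has a median of +6.3 kcal/mol; its middle eight tenths run from +4.5 kcal/mol to +8.4 kcal/mol: this step lies inside that span. For a next step computed alike expect the barrier at ωB97M-V/def2-TZVP within 2.1 kcal/mol of its barrier at B3LYP-D3(BJ)/def2-SVP plus the class's median: eight of ten or more of the counted steps lay inside. This step's own barriers, 74.1 kcal/mol at B3LYP-D3(BJ)/def2-SVP and 78.8 kcal/mol at ωB97M-V/def2-TZVP, differ by 4.7 kcal/mol; once the median is added the distance is 1.6 kcal/mol (the sum: 80.4 kcal/mol): within the allowance. This step belongs to the 72 steps counted.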